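In `CO[C:6]1=[N:4][C@H:9](c2cccc(C(F)(F)F)c2)[CH2:3]1>>CO[C:6](/[N:4]=[CH:9]/c1cccc(C(F)(F)F)c1)=[CH2:3]` the bonds at stake are C3-C9, C3-C6, N4-C9 and C6-N4. C3-C9 breaks, C3-C6 rises to a double bond, N4-C9 rises to a double bond and C6-N4 drops to a single bond. One bond is lost outright, and none forms between atoms that were unconnected.

What does the reactant look like? It is a four-membered ring of three carbons and one nitrogen. C6 carries the methoxy group and has a double bond to N4. C9 carries one hydrogen and a phenyl ring with a trifluoromethyl group in the meta position, and it is the stereocentre of the molecule. C3 is a methylene group that links C6 and C9.

What does the product look like? It is an open chain that runs C3, C6, N4, C9. C3 is a terminal methylene group with a double bond to C6, and C6 keeps the methoxy group. N4 has a single bond to C6 and a double bond to C9. C9 keeps its hydrogen and its aryl ring, and it is no stereocentre in the product. As drawn, C6 and the aryl ring lie on opposite sides of N4-C9.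

Does any atom enter or leave? None does: reactant and product are isomers, and every hydrogen stays on its carbon.

How do the electrons get there? In arrow terms, the pair of C3-C9 moves into C3-C6, and the pi pair of C6-N4 moves into N4-C9. The bonds to the methoxy oxygen and to the aryl ring are single in both drawings.

How high is the barrier to this opening?

No structure was relaxed in a solvent: each number there rests on single points at the gas-phase geometries and is set against the gas phase; energies are electronic, at B3LYP-D3(BJ)/def2-SVP, the barrier counted from the minimum at the reactant end of the path; 0.5 kcal/mol or less counts as about the same.

This ring opening faces a barrier of 29.1 kcal/mol in the gas phase.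

The conductor-like model raises the barrier by 0.8 kcal/mol in acetonitrile and raises it by 0.4 kcal/mol in toluene: the second counts as about the same as in the gas phase.

SMD raises the barrier by 1.6 kcal/mol in acetonitrile and raises it by 1.1 kcal/mol in toluene.

The two continuum models part most for acetonitrile: SMD gives a barrier 0.8 kcal/mol higher than the conductor-like model.

The charges are IAO charges.

The labelled atoms are C3, the methylene carbon of the ring; C6, the ring carbon that bears the methoxy group; N4, the ring nitrogen; and C9, the ring carbon that bears the aryl ring; at them C3-C9 breaks, C3-C6 rises to a double bond, N4-C9 rises to a double bond and C6-N4 drops to a single bond.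

Signs aside, the labelled atoms bear 0.11 e more charge at the transition state than at the reactant end of the path.

In every 100 steps computed alike whose labelled atoms bear over 0.10 e more charge, signs aside, at the transition state, acetonitrile in the conductor-like model lowers the barrier in 62, raises it in 17 and leaves it about the same in 21: this step belongs to the 17 with the higher barrier; in SMD acetonitrile raises this step's barrier.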